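`c1c(cc(c(c1S(=O)(C)=O)CO)F)-c1c[c:6]([F:4])[c:2](-[n:7]2[c:1](nc([cH:10]2)C(C)(C)O)[C@@H:8](C)c2c(cccc2Cl)Cl)[cH:5]c1`

The carbon on C1 bears a methyl, the hydrogen H8 and a dichlorophenyl group, and the imidazole ring that holds it is bonded at N7 to C2 of a fluorinated benzene ring. Drawn in full, the molecule is `c1c(cc(c(c1S(=O)(C)=O)CO)F)-c1c[c:6]([F:4])[c:2](-[n:7]2[c:1](nc([cH:10]2)C(C)(C)O)[C@@H:8](C)c2c(cccc2Cl)Cl)[cH:5]c1`. Opposite C2, the benzene ring holds a further aryl ring with a fluorine, a hydroxymethyl and a methylsulfonyl group, and next to C10 the imidazole ring holds a hydroxyisopropyl group. The moving part is N7-C2. What happens here is a rotation about the bond between two aromatic rings, by way of the flat form. Around N7-C2, C6 bears a fluorine, C5 bears a hydrogen, C1 bears a branched alkyl carbon and C10 bears a hydrogen. Going through the plane brings C1 past C5 and C10 past C6.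

The forecaster judged this passage the easier way through the plane, since the bulky benzylic group met only the small H5 while H10 met F4. It took the contact between that group and H5 as the hard one, and it pictured the benzylic carbon turning until H8 pointed roughly in plane toward H5, with the methyl and dichlorophenyl groups straddling the plane above and below. It also looked for the bonds at N7 and C2 to splay outward and for the rings to buckle slightly. The contact between H10 and F4 seemed mild, perhaps slightly attractive, as H10 was a polarised ring hydrogen. The wide exterior angles of the imidazole ring held its substituents away from the partner ring, which kept the barrier well below that of a comparable biaryl of benzene rings. Even so, the forecaster weighed the lost stacking contact between the dichlorophenyl group and the fluorinated ring against the small gain in conjugation across N7-C2, and it settled on a barrier of middling height. At the start it placed the rings far from coplanar but not quite perpendicular, as the fluorine side allowed some tilt.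

The source of the energies and geometries is the neural network potential OrbMol v2. The angle between the two ring planes goes from about 75° in the first minimum to 6° in the transition structure and to about 70° in the second minimum. On the twist at the start the forecaster named 73°, which is about 2° too narrow. The potential approximates ωB97M-V with def2-TZVPD. The torsion angle C1-N7-C2-C6 measures -170° at the saddle, and N7-C2 is 1.42 Å at all three points. The angle C10-N7-C2 is 127° in the first minimum, 124° at the transition state and 127° in the second minimum. Where C1 passes C5, the nearest approach is H8···H5 at 1.98 Å, and where C10 passes C6, H10···F4 closes to 2.02 Å at the saddle point. Energies are gas-phase electronic energy, counted from the first minimum. The path crosses a saddle point 14.4 kcal/mol above the start. A single starting conformer underlies the barrier. The guess of 11.0 kcal/mol for the barrier lay 3.4 kcal/mol too low. The second minimum sits 1.7 kcal/mol above the first, which leaves 12.7 kcal/mol for the reverse step. The passage with C1 facing C6 was not computed.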